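`CS[CH:3]=[C:9]=O.CCO[CH:1]=[CH2:2]`

A methylthio group on C3 and an ethoxy group on C1 are what the drawing of this step, `CS[CH:3]=[C:9]=O.CCO[CH:1]=[CH2:2]>>CCO[C@@H:1]1[C:9](=O)[C@@H:3](SC)[CH2:2]1`, places at the reacting atoms. The step drawn here, read from left to right, is a [2+2] cycloaddition of a ketene with an alkene to a cyclobutanone. The ketene `CS[CH:3]=[C:9]=O` has C3 carrying one hydrogen and the sulfur of the methylthio group; C3 is doubly bonded to C9, and C9 is doubly bonded to oxygen. The alkene `[CH2:2]=[CH:1]OCC` is ethyl vinyl ether: C1 carries one hydrogen and the ethoxy oxygen, and it is doubly bonded to C2, a methylene end. C3-C2 forms, joining the sulfur-bearing carbon to the methylene end, and C9-C1 forms, joining the central ketene carbon to the oxygen-bearing carbon. C3-C9 drops to a single bond, and C1-C2 drops to a single bond. New in `CCO[C@H:1]1[CH2:2][C@H:3](SC)[C:9]1=O` is a four-membered carbon ring with a ketone at C9, flanked by C1 and C3, which are now stereocentres. Both barriers are electronic energies in the gas phase, counted from the separated molecules, on geometries from B3LYP-D3(BJ)/def2-SVP. This step's barrier reads 17.6 kcal/mol at B3LYP-D3(BJ)/def2-SVP and 21.6 kcal/mol at B3LYP-D3(BJ)/def2-TZVP, a move by +4.0 kcal/mol. Over 76 steps of the class, computed alike, that change has a median of +2.8 kcal/mol; its middle eight tenths run from +2.0 kcal/mol to +4.0 kcal/mol: this step lies at the upper edge of that span. For a next step computed alike expect the barrier at B3LYP-D3(BJ)/def2-TZVP within 1.2 kcal/mol of its barrier at B3LYP-D3(BJ)/def2-SVP plus the class's median: in the class itself that held for eight of ten or more of the steps. 4.0 kcal/mol is this step's miss with nothing added, 1.2 kcal/mol its miss with the median added (17.6 kcal/mol gives 20.4 kcal/mol, against 21.6 kcal/mol at B3LYP-D3(BJ)/def2-TZVP); the second is within the allowance. The 76 steps counted include this step.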